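`CC[c:7]1o[cH:9][cH:1][cH:6]1.O=[N+]([O-])[CH:4]=[CH2:5]`

An ethyl group sits on C7 of the five-membered ring of `CC[c:7]1[cH:6][cH:1][cH:9]o1`, right beside the ring oxygen. The other carbon bonded to that oxygen, C9, bears a hydrogen, and C6 and C1 lie between the two. In `[CH2:5]=[CH:4][N+](=O)[O-]` the nitro group stands on C4, and C5 is the methylene end of the double bond. The ring ends C7 and C9 are the atoms that take up the two alkene carbons, and the ring oxygen becomes a bridge in the bicyclic product.

Two pairings are open. In the meta pairing, C7-C5 and C9-C4 form, as in `CC[c:7]1o[cH:9][cH:1][cH:6]1.O=[N+]([O-])[CH:4]=[CH2:5]>>CC[C@@:7]12O[C@@H:9]([CH:1]=[CH:6]1)[C@@H:4]([N+](=O)[O-])[CH2:5]2`; in the ortho pairing, C7-C4 and C9-C5 form, as in `CC[c:7]1o[cH:9][cH:1][cH:6]1.O=[N+]([O-])[CH:4]=[CH2:5]>>CC[C@:7]12O[C@H:9]([CH:1]=[CH:6]1)[CH2:5][C@@H:4]2[N+](=O)[O-]`. Each pairing comes in an endo and an exo form. The endo meta path leads to `CC[C@:7]12[CH:6]=[CH:1][C@H:9](O1)[C@@H:4]([N+](=O)[O-])[CH2:5]2`, the exo meta path to `CC[C@@:7]12[CH:6]=[CH:1][C@@H:9](O1)[C@@H:4]([N+](=O)[O-])[CH2:5]2`, the endo ortho path to `CC[C@:7]12[CH:6]=[CH:1][C@H:9]([CH2:5][C@@H:4]1[N+](=O)[O-])O2` and the exo ortho path to `CC[C@@:7]12[CH:6]=[CH:1][C@@H:9]([CH2:5][C@@H:4]1[N+](=O)[O-])O2`. On all four paths C6-C1 rises to a double bond, while C7-C6 and C1-C9 drop to single bonds, and the alkene bond between C4 and C5 drops to a single bond too. At each transition state the reacting atoms form a ring of six atoms.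

The forecaster pictured the ring as the donor and the nitroalkene as the acceptor. The forecaster reasoned that the barriers would depend on how well the most nucleophilic ring terminus would meet the most electrophilic alkene carbon. It reasoned that the ethyl group on C7 would raise the nucleophilic character of C9 above that of C7. The forecaster judged that C5 would be the electrophilic site of the alkene. It reasoned that C9 and C5 would be the best match, and that both ortho paths would therefore lie below both meta paths. The forecaster thought that an endo nitro group would overlap with the C6-C1 bond, and that the exo arrangement would lose that overlap. It expected that endo would lie below exo in each pair, and that this gap would be the smaller of the two. The forecaster expected that the barriers would rise in the order endo ortho, exo ortho, endo meta and exo meta.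

The level is ωB97M-V/def2-TZVP//B3LYP-D3(BJ)/def2-SVP in the gas phase and the energies are given in electronic energy, unless something else is named; a barrier is counted from the separated molecules. The blind forecast that the barriers would rise in the order the endo ortho path, the exo ortho path, the endo meta path and the exo meta path holds as far as the calculation tells them apart: in rising order of the barrier in electronic energy above the separated molecules at ωB97M-V/def2-TZVP//B3LYP-D3(BJ)/def2-SVP in the gas phase: the endo ortho path, 12.6 kcal/mol; the endo meta path, 14.1 kcal/mol, and the exo ortho path, 14.6 kcal/mol, about the same; the exo meta path, 15.8 kcal/mol. The series spans a range of 3.2 kcal/mol between the lowest and the highest value of the barrier in electronic energy above the separated molecules at ωB97M-V/def2-TZVP//B3LYP-D3(BJ)/def2-SVP in the gas phase in the series. Within the ortho pair, the barrier in electronic energy above the separated molecules at ωB97M-V/def2-TZVP//B3LYP-D3(BJ)/def2-SVP in the gas phase of the endo ortho path lies 2.0 kcal/mol below that of the exo ortho path. Across the two endo paths, the barrier in electronic energy above the separated molecules at ωB97M-V/def2-TZVP//B3LYP-D3(BJ)/def2-SVP in the gas phase of the endo meta path lies 1.5 kcal/mol above that of the endo ortho path. The endo ortho path is favoured over the endo meta path, of the paths computed. For the four bicyclic products, in rising order of the reaction energy in electronic energy between the separate, relaxed molecules of the two sides at ωB97M-V/def2-TZVP//B3LYP-D3(BJ)/def2-SVP in the gas phase: the endo ortho path, -18.1 kcal/mol, and the endo meta path, -17.9 kcal/mol, and the exo ortho path, -17.6 kcal/mol, and the exo meta path, -17.5 kcal/mol, about the same.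

Attention now turns to the transition states; bond orders are Wiberg bond orders in the IAO basis and charges are IAO charges, at B3LYP-D3(BJ)/def2-SVP. As for their position on the path, the transition state is central in all four paths. The two forming bonds can be compared path by path, beginning with the ortho pairing. C7-C4 at the transition state of the endo ortho path, 2.42 Å, is longer than C9-C5, 1.92 Å, and C9-C5 is further along than C7-C4 at the transition state of the endo ortho path. The same two bonds stand on the exo side: C7-C4 at the transition state of the exo ortho path, 2.60 Å, is longer than C9-C5, 1.85 Å, and at the transition state of the exo ortho path, C9-C5 is further along than C7-C4. The meta pairing has C7-C5 and C9-C4 as its forming bonds. C9-C4 at the transition state of the endo meta path, 2.35 Å, is longer than C7-C5, 1.94 Å, and C7-C5 is further along than C9-C4 at the transition state of the endo meta path. In the exo counterpart, C9-C4 at the transition state of the exo meta path, 2.29 Å, is longer than C7-C5, 1.98 Å, and C7-C5 is further along than C9-C4 at the transition state of the exo meta path.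

Charges at these saddle points give the remaining comparison. The endo pair shows a charge of 0.06 e on C9 at the transition state of the endo ortho path and a charge of 0.07 e on C9 at the transition state of the endo meta path. At the carbon carrying the ethyl group, in rising order of the charge on C7 at the transition state: the endo meta path, 0.21 e, and the exo meta path, 0.21 e, about the same; the endo ortho path, 0.24 e, and the exo ortho path, 0.26 e, about the same. Does the charge on C7 go along with the barrier here? Among the four paths, in every pair that differs in both, the lower barrier in electronic energy above the separated molecules at ωB97M-V/def2-TZVP//B3LYP-D3(BJ)/def2-SVP in the gas phase goes with the more positive charge on C7 at the transition state; in two further pairs the barrier differs though that charge does not.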